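Notes for later, starting from the drawing: `CC(C)(C)c1c[c:1]([N:8]=[N+:4]=[N-:9])[n:5]cn1>>CC(C)(C)c1c[c:1]2[n:8][n:4][n:9][n:5]2cn1`. The reactant has a six-membered ring with two ring nitrogens, and a tert-butyl group hangs on one of its carbons. C1 is the ring carbon that carries the azide chain. The chain runs N8, N4, N9: N8 is bonded to C1, N4 in the middle has the formal positive charge, and N9 at the chain end has the formal negative charge. N5 is the ring nitrogen bonded directly to C1. The other ring neighbour of C1 is a carbon with only a hydrogen on it, and the tert-butyl group stands on the next carbon along. So the tert-butyl group is bonded to none of the atoms C1, N8, N4, N9 or N5. On the product side, N5-N9 forms, and that is the one new bond in the drawing. The product has a five-membered ring fused to the six-membered one. Its atoms are C1, N8, N4, N9 and N5. The formal charges of the chain are gone from the drawing of the product, and reactant and product hold the same atoms, with nothing leaving.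

As drawn, from left to right, this step is an azide-tetrazole ring closure.

Now the path itself, with the conventions written down once. One for the energies: energies are given in electronic energy at B3LYP-D3(BJ)/def2-SVP in the gas phase, unless something else is named, and a barrier is counted from the minimum at the reactant end of the path. One for the bonds: bond orders are Wiberg bond orders in the IAO basis and charges are IAO charges. The pair to watch is N5 and N9. How far apart are they on the climb? At 26% of the stretch of the path in which the bonds change the electronic energy at B3LYP-D3(BJ)/def2-SVP in the gas phase is 19.0 kcal/mol above the minimum at the reactant end of the path, with N5-N9 at 2.21 Å (bond order 0.23).

The path runs in one stage. Where does the transition state lie? The transition state comes at 50% of the stretch of the path in which the bonds change. How far has the bond change come there? Judged by how far the bond change has come at the transition state, 39% (under 40% early, over 60% late), the transition state is early; the per cent of the stretch says where it lies on the way, which is another measure. And how high is that saddle point? The climb comes out as a 21.0 kcal/mol barrier in electronic energy above the minimum at the reactant end of the path at B3LYP-D3(BJ)/def2-SVP in the gas phase, set beside a 20.6 kcal/mol barrier in electronic energy above the minimum at the reactant end of the path at ωB97M-V/def2-TZVP//B3LYP-D3(BJ)/def2-SVP in the gas phase.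

Now the other side of the saddle point, again with N5 and N9 in view. What do the length and bond order of N5-N9 look like there? At 96% of the stretch of the path in which the bonds change the electronic energy at B3LYP-D3(BJ)/def2-SVP in the gas phase is 8.7 kcal/mol above the minimum at the reactant end of the path, with N5-N9 at 1.45 Å (bond order 1.06). At 96% of that stretch the path is not yet at its end: the energy there lies 4.6 kcal/mol above the minimum at the product end of the path. The calculation gives a reaction energy of 4.1 kcal/mol in electronic energy between the minima at the two ends of the path at B3LYP-D3(BJ)/def2-SVP in the gas phase.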